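`C=C[C:1]([CH:3]=[CH2:2])=[O:9].c1ccc(S[CH:4]=[CH2:8])cc1>>C=C[C:1]1=[CH:3][CH2:2][CH2:8][C@@H:4](Sc2ccccc2)[O:9]1`

`C=C[C:1]([CH:3]=[CH2:2])=[O:9].CC(C)O[CH:4]=[CH2:8]>>C=C[C:1]1=[CH:3][CH2:2][CH2:8][C@H:4](OC(C)C)[O:9]1`

As drawn, from left to right, either reaction is a hetero-Diels-Alder reaction of a heterodiene with an alkene.

The one change between the two structures lies on the alkene: the phenylthio member carries a phenylthio group on C4, attached through sulfur, and the isopropoxy member carries an isopropoxy group on C4, attached through oxygen. The rest of the drawing is common to both. The heterodiene is divinyl ketone, whose carbonyl carbon C1 bears two vinyl groups. Its reacting chain runs O9, C1, C3, C2, with the carbonyl oxygen O9 at one end and the methylene carbon C2 at the other. The other vinyl group on C1 stands outside this chain and keeps its double bond. In the alkene partner of each reaction, C8 is the methylene end and C4 the substituted end. Two bonds form in both reactions: C2-C8 joins the two methylene ends, and O9-C4 joins the carbonyl oxygen to the substituted carbon. No bond breaks outright. C1-O9 drops to a single bond, C2-C3 drops to a single bond, C8-C4 drops to a single bond, and C3-C1 rises to a double bond. The changed group stands directly on C4, an atom that gains a bond to O9. Each product is a dihydropyran, a six-membered ring of O9, C1, C3, C2, C8 and C4. Its ring double bond is C3-C1, the vinyl group remains on C1, and C4 bears the ring oxygen O9 and the changed group.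

For either member a barrier is the height above the separated molecules; the kind of energy and the level stay the same throughout: electronic energy, at B3LYP-D3(BJ)/def2-SVP; no lower barrier is named where the two lie within 1.0 kcal/mol; one set of geometries, from the gas phase, serves both media. The members are compared by their exo transition states, and the endo ones are left out.

For the phenylthio member the barrier in the gas phase is 9.4 kcal/mol, for the isopropoxy member it is 7.0 kcal/mol; between the two lies a gap of 2.4 kcal/mol, the isopropoxy member being the lower.

The barriers in a conductor-like polarizable continuum model of acetonitrile are 11.3 kcal/mol for the phenylthio member and 8.6 kcal/mol for the isopropoxy member; the gap is 2.7 kcal/mol, and the lower barrier is the isopropoxy member's.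

Set against the gas phase, the conductor-like model of acetonitrile moves the phenylthio member's barrier by +1.9 kcal/mol and the isopropoxy member's by +1.6 kcal/mol: the gap (the isopropoxy member's barrier less the phenylthio member's) goes from -2.4 kcal/mol to -2.7 kcal/mol and so moves by 0.3 kcal/mol.

Across 114 counted pairs of 146 reactions in this class, by size, the median move is 1.0 kcal/mol for a barrier and 0.5 kcal/mol for a gap, and eight gaps of ten move by 1.3 kcal/mol or less; of the 66 pairs whose gap is called in the gas phase, the order in the conductor-like model of acetonitrile is the same in 64, the reverse in none and too close to call in 2; the class's count takes in this pair too.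

With a further pair of the class in view, the estimate of the gap in the conductor-like model of acetonitrile is the gap in the gas phase, to within 1.3 kcal/mol in eight cases of ten; against a gap's 0.5 kcal/mol, a barrier's own median move is 1.0 kcal/mol: twice as much or more; these numbers are on the change of medium alone, not on how true the continuum model is.

This pair's gap moves by 0.3 kcal/mol, within the allowance of 1.3 kcal/mol; and the order stands: the lower barrier is the isopropoxy member's in the gas phase and in the conductor-like model of acetonitrile.

How often such an estimate holds was counted on some computed cases of the class; for further cases it may hold less often.

Outside that comparison, on the same geometries, the more reliable ωB97M-V/def2-TZVP gives gas-phase barriers of 18.5 kcal/mol for the phenylthio member and 14.7 kcal/mol for the isopropoxy member.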